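I start from the drawing: `CC(C)[C@@:4]1(F)[CH:3]=[CH:6][C:2]1=O>>CC(C)/[C:4](F)=[CH:3]\[CH:6]=[C:2]=O`.

As drawn, from left to right, this step is an electrocyclic ring opening of a cyclobutenone to a vinylketene.

The forecaster thought at once of the two groups on C4, which would have to rotate as the ring opened.

I read the structure before going on. Four atoms make up the ring: C2, C3, C4 and C6. C2 carries the carbonyl oxygen. C4 carries fluorine and the isopropyl group. C3 and C6 each carry a hydrogen and share the ring double bond. C2-C4 breaks. C3-C4 rises to a double bond. C2-C6 rises to a double bond. C6-C3 drops to a single bond. That settles the bookkeeping.

Back to the forecaster's line of thought. The forecaster judged that fluorine would rotate outward and the isopropyl group inward. The forecaster argued that the fluorine lone pairs would stabilise the transition state in that mode. That should lower the barrier relative to a plain cyclobutenone. The inward isopropyl group should give part of that benefit back. The forecaster concluded with a firm figure for the barrier. The forecaster reasoned that the conjugated ketene would make the step easy. It concluded that an easy step would have an early transition state. It expected C2-C4 to be stretched beyond its starting length and short of full separation. The forecaster guessed a definite distance for that bond.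

Now I turn to the calculation and take one question at a time. The path comes up for inspection straight away. The path has a single stage.

I go to the breaking bond. The optimised structure has a C2-C4 distance of 1.57 Å at the reactant end of the path and a C2-C4 distance of 2.11 Å at the transition state. The forecast of 2.08 Å for C2-C4 came out 0.03 Å too short, which counts as a hit.

Next I look at the bonding around the ring. Charges are IAO charges and bond orders are Wiberg bond orders in the IAO basis, at B3LYP-D3(BJ)/def2-SVP. The breaking bond appears as C2-C4 with a bond order of 0.39 at the transition state. Around the ring I find C2-C6 with a bond order of 1.34 and C3-C4 with a bond order of 1.32. The remaining ring bond stands as C6-C3 with a bond order of 1.42.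

How far has the breaking bond travelled? C2-C4 stands at 59% of its change in bond order.

So where on the path does the saddle point sit? The blind forecast that the transition state would be early does not hold: the saddle point is central.

I check the two ends of the breaking bond. For the carbonyl carbon I set a charge of 0.35 e on C2 at the reactant end of the path beside a charge of 0.36 e on C2 at the transition state. For the fluorine-bearing carbon I set a charge of 0.26 e on C4 at the reactant end of the path beside a charge of 0.21 e on C4 at the transition state.

The energies remain, and I fix their convention now. The level is ωB97M-V/def2-TZVP//B3LYP-D3(BJ)/def2-SVP in the gas phase and the energies are given in free energy (low modes after Grimme, 1 M), unless something else is named; a barrier is counted from the minimum at the reactant end of the path. For the whole step I note a reaction energy in free energy (low modes after Grimme, 1 M) between the minima at the two ends of the path at ωB97M-V/def2-TZVP//B3LYP-D3(BJ)/def2-SVP in the gas phase that comes to -3.5 kcal/mol.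

The climb to the saddle point comes out as a 27.0 kcal/mol barrier in free energy (low modes after Grimme, 1 M) above the minimum at the reactant end of the path at ωB97M-V/def2-TZVP//B3LYP-D3(BJ)/def2-SVP in the gas phase. The blind forecast of 26.0 kcal/mol for the barrier in free energy (low modes after Grimme, 1 M) above the minimum at the reactant end of the path at ωB97M-V/def2-TZVP//B3LYP-D3(BJ)/def2-SVP in the gas phase came out 1.0 kcal/mol too low, which counts as a hit.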